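The bonds to be made in `[CH:3]#[N+:2][CH2-:8].C[C:4]1=[CH:5]C1>>C[C@@:4]12C[C@@H:5]1[CH2:8][N:2]=[CH:3]2` are C3-C4 and C8-C5. The step drawn here, read from left to right, is a 1,3-dipolar cycloaddition of a nitrile ylide to an alkene. The ylide `[CH:3]#[N+:2][CH2-:8]` is a chain of three heavy atoms: C3 carries one hydrogen and a triple bond to N2, N2 bears the positive formal charge, and C8 is a methylene end with the negative formal charge. The alkene `C[C:4]1=[CH:5]C1` is a three-membered carbon ring with its double bond between C4 and C5; C4 carries a methyl group, C5 one hydrogen, and the third ring atom is a methylene carbon. Of the drawn bonds none is gone outright: C4-C5 drops to a single bond, and the triple bond at C3 becomes a carbon-nitrogen double bond. The product `C[C@:4]12[CH:3]=[N:2][CH2:8][C@H:5]1C2` is uncharged and bicyclic. Its five-membered ring holds one nitrogen and shares one carbon-carbon bond with a three-membered ring. C4 and C5 are the fusion atoms and the two stereocentres as drawn. Electronic energies in the gas phase are used throughout; by reaction energy is meant the difference between the separate, relaxed molecules of the two sides; the geometries come from B3LYP-D3(BJ)/def2-SVP and stay the same at both levels. At B3LYP-D3(BJ)/def2-SVP this step's reaction energy is -94.0 kcal/mol; at ωB97M-V/def2-TZVP it is -100.4 kcal/mol: a shift of -6.4 kcal/mol. In this class, with 262 steps counted, the median shift is -6.6 kcal/mol, with eight of ten between -7.9 kcal/mol and -5.8 kcal/mol; this step is among those counted and lies inside that span. For a further step in this class, take 6.6 kcal/mol off its reaction energy at B3LYP-D3(BJ)/def2-SVP to estimate the one at ωB97M-V/def2-TZVP; the margin is 1.3 kcal/mol, as far as that span reaches from the median; the margin tells how well the one level can stand in for the other in this class, not how accurate either is. For this step the rule yields -94.0 kcal/mol less 6.6 kcal/mol, that is -100.6 kcal/mol; the calculation at ωB97M-V/def2-TZVP has -100.4 kcal/mol, a gap of 0.2 kcal/mol, inside the margin.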